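`C[N+:3](C)([O-:4])[C@H:2]1CC[CH2:5]1`

What happens to the barrier of this elimination when the group on N3 is a cyclobutyl ring and not a 3-chloropropyl chain?

Let us begin with the two drawings, `C[N+:3](C)([O-:4])[CH:2]1CC[CH2:5]1` and `C[N+:3](C)([O-:4])[CH2:2][CH2:5]CCl`. In each one, N3 carries two methyl groups, the negatively charged O4 and the carbon C2, and C5 is the carbon next to C2 that bears the hydrogen H5. The reaction of the cyclobutyl member is `C[N+:3](C)([O-:4])[C@H:2]1CC[CH2:5]1>>C[N:3](C)[OH:4].C1C[CH:5]=[CH:2]1`. H5-O4 forms, H5-C5 and C2-N3 break, and C5-C2 gains double-bond character. Both members give `CN(C)O`, beside `C1=CCC1` from the ring and `C=CCCl` from the chain.

Now see where the change sits: on the reacting atoms themselves. In the cyclobutyl member, C2 and C5 are neighbours in a four-membered ring, joined a second time through two methylene groups. In the 3-chloropropyl member, C2 is a methylene group of an open chain, and C5 carries a chloromethyl group.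

A blind forecast was made from these structures. The forecaster reasoned that the free chain would put up no resistance to flattening at C2 and C5. It argued that the four-membered ring would resist that flattening at the transition state. It expected the chlorine to add a further advantage for the chain. The forecaster concluded that the 3-chloropropyl member would have the lower barrier and that the cyclobutyl member would carry a penalty on top.

For the energies, what follows is electronic energy at ωB97M-V/def2-TZVP on geometries from B3LYP-D3(BJ)/def2-SVP in the gas phase wherever nothing else is named, with each barrier counted from the reactant at its lowest located minimum. The blind forecast that the 3-chloropropyl member would have the lower barrier holds: the barrier in electronic energy above the reactant at its lowest located minimum at ωB97M-V/def2-TZVP//B3LYP-D3(BJ)/def2-SVP in the gas phase for the 3-chloropropyl member, 25.3 kcal/mol, is lower than that for the cyclobutyl member, 34.6 kcal/mol. On the size of the gap, the blind forecast of 5.0 kcal/mol for the gap by which the 3-chloropropyl member would lie below the other, both barriers taken in electronic energy above the reactant at its lowest located minimum at ωB97M-V/def2-TZVP//B3LYP-D3(BJ)/def2-SVP in the gas phase, came out 4.3 kcal/mol too small. The barrier in electronic energy above the reactant at its lowest located minimum at ωB97M-V/def2-TZVP//B3LYP-D3(BJ)/def2-SVP in the gas phase of the cyclobutyl member lies 9.3 kcal/mol above that of the 3-chloropropyl member.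

Next, open each transition state and take its bonds one at a time. Charges are IAO charges and bond orders are Wiberg bond orders in the IAO basis, at B3LYP-D3(BJ)/def2-SVP. The ring or the chain holds C5, the atom that gives up H5. The bonds to look at next are H5-C5 and H5-O4. H5-C5 and H5-O4 are about equally far along at the transition state of the 3-chloropropyl member. The remaining bond to ask about is C2-N3, on the other changed atom. H5-O4, H5-C5 and C2-N3 are about equally far along at the transition state of the cyclobutyl member. For the place of each saddle point on the path, the transition state is central in both members. Looking at the two side by side, the two members are about the same in the mean share of their change in bond order that the three forming and breaking bonds have made, the charge on H5, the charge on C5, the charge on O4 and the synchronicity, all at the transition state.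

Where does each step end? The reaction energy in electronic energy between the separate, relaxed molecules of the two sides at ωB97M-V/def2-TZVP//B3LYP-D3(BJ)/def2-SVP in the gas phase for the 3-chloropropyl member, 8.1 kcal/mol, is lower than that for the cyclobutyl member, 15.4 kcal/mol.

That leaves the two atoms at either end of C2-N3. Take N3: the charge on N3 at the transition state of the 3-chloropropyl member, 0.14 e, is more positive than that at the transition state of the cyclobutyl member, 0.10 e. On C2, the charge on C2 at the transition state of the cyclobutyl member, -0.07 e, is more positive than that at the transition state of the 3-chloropropyl member, -0.18 e.

Does the charge on C2 at the transition state go along with the barrier in this pair?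

In this pair the lower barrier in electronic energy above the reactant at its lowest located minimum at ωB97M-V/def2-TZVP//B3LYP-D3(BJ)/def2-SVP in the gas phase goes with the more negative charge on C2 at the transition state.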